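The forecaster saw this and no number: `[c:5]1([O:3][C:8]([CH:9]=[CH2:7])(C)C)[cH:10][c:4]([c:1](cc1OC)CCCc1ccc(c(c1)OC)O)OC>>[C:5]1(=[O:3])C(=C[C:1](CCCc2ccc(c(c2)OC)O)=[C:4](OC)[C@H:10]1[CH2:7][CH:9]=[C:8](C)C)OC`. The forecaster reasoned that the ring carrying the ether would be given up for a ring with a carbonyl group, and that this exchange should make the step costly.

This is the Claisen rearrangement of an allyl aryl ether.

In the reactant O3 links the ring carbon C5 to C8, and C8 bears two methyl groups and the vinyl group made of C9 and C7. C10 is a ring carbon with one hydrogen, and it stands between C5 and C4. Two drawn bonds change: C7-C10 forms and C8-O3 breaks. In the product O3 is a carbonyl oxygen on C5, C10 carries the new chain through C7, and C8 bears its two methyl groups at the end of a double bond to C9.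

The forecaster expected several features to bring the cost down. It reasoned that a tertiary C8 would make the breaking bond weak. It expected positive charge to build up well on C8, with the aryloxy part taking negative charge. It argued that the new trisubstituted alkene in the product would add further relief. It expected the methoxy group on C4 to donate into the ring and make C10 more nucleophilic. It also expected that group to stabilise the dienone. The remote arylpropyl chain should play no part. The forecaster concluded that these effects should bring the barrier below that of the parent allyl aryl ether.

For the transition state, the forecaster pictured bond breaking as the larger part of the change. It reasoned that the tertiary centre would let C8-O3 stretch well beyond its normal length. It expected C7-C10 to be long, because bond making should count for less in so dissociative a change.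

A neural network potential named OrbMol v2 supplied both geometries and energies. For the energies, the scale is gas-phase electronic energy, from the minimum at the start of the path, save where noted.

The reactant faces a 33.1 kcal/mol barrier. The blind guess of 31.0 kcal/mol for the barrier was 2.1 kcal/mol too low. For the overall step the calculation shows a reaction energy that comes to 7.4 kcal/mol between the two end minima. The barrier is that of one starting conformer.

Now the bonds. The Wiberg bond orders stem from GFN2-xTB. On the ring side the saddle point has a bond order of 1.46 for O3-C5 at the transition state, beside a bond order of 1.20 for C5-C10 and a bond order of 1.23 for C10-C4. The allyl chain has a bond order of 1.41 for C9-C8 and a bond order of 1.48 for C7-C9. The ring adds a bond order of 1.46 for C4-C1. The two bonds drawn as forming and breaking carry a bond order of 0.34 for C7-C10 and a bond order of 0.27 for C8-O3.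

Take the breaking bond in lengths. The reactant has a C8-O3 separation of 1.45 Å at the reactant end of the path. The optimised saddle point has C8-O3 at 2.12 Å at the saddle. The guess of 2.30 Å for C8-O3 ended up 0.18 Å too long.

The new bond is the remaining question. The product has C7-C10 of length 1.57 Å at the product end of the path. The saddle point shows C7-C10 at 2.17 Å at the transition state. The forecast of 2.40 Å for C7-C10 turned out 0.23 Å too long. The potential was trained to match ωB97M-V/def2-TZVPD. A fit to DFT on like steps lowered the energy of the saddle point by three tenths of a kcal/mol.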